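`Fc1ccccc1[C@:5]12[CH:8]=[CH:11][C@H:10]([CH:9]=[CH:3]1)[CH2:4][CH2:7]2>>Fc1ccccc1-[c:5]1[cH:8][cH:11][cH:10][cH:9][cH:3]1.[CH2:4]=[CH2:7]`

`c1coc([C@@:5]23[CH:8]=[CH:11][C@@H:10]([CH:9]=[CH:3]2)[CH2:4][CH2:7]3)c1>>c1coc(-[c:5]2[cH:8][cH:11][cH:10][cH:9][cH:3]2)c1.[CH2:4]=[CH2:7]`

The two reactions drawn here belong to one class: read from left to right, each is a retro-Diels-Alder loss of an alkene from a bicyclooctadiene to an arene.

The two structures differ in one group, the substituent on the bridgehead carbon C5: the 2-fluorophenyl member carries a 2-fluorophenyl ring there, the 2-furyl member a 2-furyl ring. Each molecule is a bicyclooctadiene with its bridgeheads at C5 and C10, and three bridges join them: C8 and C11, linked by a double bond; C3 and C9, also linked by a double bond; and the saturated pair C7 and C4. C10 carries a hydrogen. In the 2-fluorophenyl member, the fluorine stands on the ring carbon adjacent to the one bonded to C5; in the 2-furyl member, the carbon bonded to C5 is adjacent to the ring oxygen. In both reactions, C5-C7 and C10-C4 break, and no bond forms between atoms that were separate. C4-C7 rises to a double bond, and these two carbons leave as ethene. The atoms C5, C8, C11, C10, C9 and C3 remain as one ring, which ends as a benzene ring. The varied group sits directly on C5, an atom that loses a bond, and none of its own bonds is among those that break. The second product is a biaryl: the new benzene ring is joined to a 2-fluorophenyl group in the 2-fluorophenyl member and to a 2-furyl group in the 2-furyl member.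

No lower barrier is named where the two lie within 1.0 kcal/mol; every barrier below is an electronic energy at B3LYP-D3(BJ)/def2-SVP; both members' barriers are counted from the reactant at its lowest located minimum; both media use one set of geometries, optimised in the gas phase.

In the gas phase one finds a barrier of 26.2 kcal/mol for the 2-fluorophenyl member and of 24.7 kcal/mol for the 2-furyl member; the gap is 1.5 kcal/mol, and the lower barrier is the 2-furyl member's.

In a conductor-like polarizable continuum model of toluene the calculation gives 26.2 kcal/mol for the 2-fluorophenyl member and 24.6 kcal/mol for the 2-furyl member: the two lie 1.6 kcal/mol apart, and the 2-furyl member has the lower barrier.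

The change from the gas phase to the conductor-like model of toluene moves the 2-fluorophenyl member's barrier by 0.0 kcal/mol and the 2-furyl member's by -0.1 kcal/mol; with its sign, as the 2-furyl member's barrier less the 2-fluorophenyl member's, the gap reads -1.5 kcal/mol and then -1.6 kcal/mol: a move of 0.1 kcal/mol.

Taking the counted pairs of the class together, 130 pairs of 110 reactions, the median size of a barrier's move is 0.3 kcal/mol, that of a gap's move 0.2 kcal/mol; 0.5 kcal/mol or less is the move of eight gaps in ten; where the gap is called in the gas phase, in 61 pairs, the order holds in the conductor-like model of toluene in 59, turns in none and is too close to call in 2; this pair is among those counted.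

As for a further pair of this class, the gap in the gas phase carries over to the conductor-like model of toluene as it is, within 0.5 kcal/mol in eight cases of ten; the barriers themselves move somewhat further: 0.3 kcal/mol in the median against 0.2 kcal/mol, less than twice as far; these numbers leave aside how near the continuum model comes to the truth.

This pair's gap moves by 0.1 kcal/mol, within the allowance of 0.5 kcal/mol; and the order stands: the lower barrier is the 2-furyl member's in the gas phase and in the conductor-like model of toluene.

How often such an estimate holds was counted on some computed cases of the class; for further cases it may hold less often.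

Outside that comparison, on the same geometries, the more reliable ωB97M-V/def2-TZVP gives gas-phase barriers of 34.1 kcal/mol for the 2-fluorophenyl member and 32.6 kcal/mol for the 2-furyl member.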